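`C/[N:9]=[C:4](O)\[C:7](C)=[CH:2]\N`

One new bond has to be made: C2-N9 forms. Nothing is broken outright in `C/[N:9]=[C:4](O)\[C:7](C)=[CH:2]\N>>C[N:9]1[C:4](O)=[C:7](C)[CH:2]1N`. In the reactant `C/[N:9]=[C:4](O)\[C:7](C)=[CH:2]\N` the four labelled atoms stand in a chain, N9 doubly bonded to C4, C4 singly bonded to C7, and C7 doubly bonded to C2. The two ends of that chain are the atoms that join.

What becomes of the bonds in between? C4-N9 drops to a single bond, C4-C7 rises to a double bond, and C7-C2 drops to a single bond. The product `C[N:9]1[C:4](O)=[C:7](C)[CH:2]1N` carries the hydroxyl group on C4, a methyl group on C7, the amino group on C2 and a methyl group on N9, as the reactant did.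

What shape does the saddle point take? The reacting atoms N9, C4, C7 and C2 form a ring of four atoms there. Its geometry, and the geometries of the minima on both sides, were optimised at B3LYP-D3(BJ)/def2-SVP; each other level enters as a single point on those geometries.

How high is the barrier, and how does the number move when the level changes? A convention comes before any energy: unless something else is named, an energy here is an electronic energy at B3LYP-D3(BJ)/def2-SVP in the gas phase, and a barrier is counted from the minimum at the reactant end of the path.

For the climb to the saddle point the calculation gives a barrier of 43.8 kcal/mol in electronic energy above the minimum at the reactant end of the path at B3LYP-D3(BJ)/def2-SVP in the gas phase. What do the other levels make of the same climb? The calculation gives a barrier of 47.1 kcal/mol in electronic energy above the minimum at the reactant end of the path at M06-2X/def2-TZVP//B3LYP-D3(BJ)/def2-SVP in the gas phase. Then comes a barrier of 45.3 kcal/mol in electronic energy above the minimum at the reactant end of the path at ωB97M-V/def2-TZVP//B3LYP-D3(BJ)/def2-SVP in the gas phase.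

Where does the path end relative to its start? The calculation gives a reaction energy in electronic energy between the minima at the two ends of the path at B3LYP-D3(BJ)/def2-SVP in the gas phase that comes to 26.7 kcal/mol. Next comes a reaction energy in electronic energy between the minima at the two ends of the path at M06-2X/def2-TZVP//B3LYP-D3(BJ)/def2-SVP in the gas phase that comes to 24.8 kcal/mol. The remaining level yields a reaction energy in electronic energy between the minima at the two ends of the path at ωB97M-V/def2-TZVP//B3LYP-D3(BJ)/def2-SVP in the gas phase that comes to 24.0 kcal/mol.

What are the shifts of the barrier against the level of the geometry? According to the calculation, in electronic energy in the gas phase, the change from B3LYP-D3(BJ)/def2-SVP to M06-2X/def2-TZVP//B3LYP-D3(BJ)/def2-SVP raises the barrier, counted from the minimum at the reactant end of the path, by 3.4 kcal/mol. Likewise, in electronic energy in the gas phase, the change from B3LYP-D3(BJ)/def2-SVP to ωB97M-V/def2-TZVP//B3LYP-D3(BJ)/def2-SVP raises the barrier, counted from the minimum at the reactant end of the path, by 1.6 kcal/mol.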